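Question: how high are the barrier and the reaction energy of the step below at each of three levels of theory, and how far do those barriers differ?

The ring of atoms in which the bonds change has five members at the saddle point of `COC(=O)C[N+:4](=[CH2:3])[O-:8].CC(=O)O[CH:7]=[CH2:5]>>COC(=O)C[N:4]1[CH2:3][CH2:5][C@@H:7](OC(C)=O)[O:8]1`: C3, N4, O8, C7 and C5. The step drawn here, read from left to right, is a 1,3-dipolar cycloaddition of a nitrone to an alkene. The shape of this transition state is exo, with acetoxy as the reference group.

Read the structures. In `[CH2:3]=[N+:4]([O-:8])CC(=O)OC`, N4 carries the positive formal charge and holds a double bond to the methylene carbon C3, a single bond to the negatively charged O8, and the chain that ends in the ester group. In `[CH2:5]=[CH:7]OC(C)=O`, C7 bears the acetoxy group and is double-bonded to the methylene carbon C5. C3-C5 forms between the two methylene ends, and O8-C7 forms between the oxygen and the carbon with the acetoxy group. C3-N4 drops to a single bond, and C5-C7 drops to a single bond. The product `COC(=O)C[N:4]1[CH2:3][CH2:5][C@@H:7](OC(C)=O)[O:8]1` has N4, C3, C5, C7 and O8 joined in a ring.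

The saddle point and the minima on both sides were optimised at B3LYP-D3(BJ)/def2-SVP in the gas phase, and each other level is a single point on those structures. How high is the saddle point at each level? What energy separates the two sides?

What follows is electronic energy at B3LYP-D3(BJ)/def2-SVP in the gas phase, with each barrier counted from the separated molecules, wherever nothing else is named. For the optimised saddle point, the calculation arrives at a barrier of 3.9 kcal/mol in electronic energy above the separated molecules at B3LYP-D3(BJ)/def2-SVP in the gas phase. The first single point brings a barrier of 10.3 kcal/mol in electronic energy above the separated molecules at B3LYP/def2-SVP//B3LYP-D3(BJ)/def2-SVP in the gas phase. The second single point brings a barrier of 5.7 kcal/mol in electronic energy above the separated molecules at M06-2X/6-31G(d)//B3LYP-D3(BJ)/def2-SVP in the gas phase.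

Now the two ends of the step. Passing from the reactants to the product, the optimisation level has a reaction energy that comes to -39.8 kcal/mol in electronic energy between the separate, relaxed molecules of the two sides at B3LYP-D3(BJ)/def2-SVP in the gas phase. The first single point yields a reaction energy that comes to -31.4 kcal/mol in electronic energy between the separate, relaxed molecules of the two sides at B3LYP/def2-SVP//B3LYP-D3(BJ)/def2-SVP in the gas phase. The second single point yields a reaction energy that comes to -50.6 kcal/mol in electronic energy between the separate, relaxed molecules of the two sides at M06-2X/6-31G(d)//B3LYP-D3(BJ)/def2-SVP in the gas phase.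

How large are the gaps between the barriers? The dispersion term has a shift of its own. At B3LYP-D3(BJ)/def2-SVP, in electronic energy, the D3(BJ) dispersion term lowers the barrier, counted from the separated molecules, by 6.4 kcal/mol. The second single point has its shift as well. With B3LYP-D3(BJ)/def2-SVP as the reference, M06-2X/6-31G(d)//B3LYP-D3(BJ)/def2-SVP gives a barrier, counted from the separated molecules, that is 1.8 kcal/mol higher, in electronic energy in the gas phase. Outside that comparison, ωB97M-V/def2-TZVP, which benchmarks usually find more accurate, gives this step a barrier of 9.3 kcal/mol and a reaction energy of -42.8 kcal/mol on the same geometries.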